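`N#CC[C:10](CC#N)=[S:7].C1CC1[C:3](=[O:1])[O:5][OH:8]`

Look at what is drawn on each partner. On the sulfur side, C10 carries S7 through a double bond, and it also carries two cyanomethyl groups, each ending in a cyano group. On the peracid side, C3 carries a cyclopropyl group, the carbonyl oxygen O1 and the peroxide oxygens O5 and O8, and H8 sits on O8 at the end of that chain. The reaction as drawn is `N#CC[C:10](CC#N)=[S:7].C1CC1[C:3](=[O:1])[O:5][OH:8]>>N#CC[C:10](CC#N)=[S:7]=[O:8].C1CC1[C:3]([OH:1])=[O:5]`. As drawn, from left to right, this step is an oxidation of a thiocarbonyl compound at sulfur to a sulfine (a thiocarbonyl oxide) by a peracid.

Reading the two sides against each other, S7-O8 and H8-O1 form, and O8-H8 and O8-O5 break. On the acid side, C3-O1 drops to a single bond and O5-C3 rises to a double bond.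

The forecaster reasoned that the cyano groups would make S7 a weaker nucleophile. It expected that to push the barrier up. It thought the large sulfur and the weak oxygen-oxygen bond would still keep the step accessible. The forecaster expected S7 to attack O8 and O8-O5 to stretch early on. It reasoned that H8 would stay on O8 until the new sulfur-oxygen bond was established. The proton should cross to O1 only then. The forecaster pictured two stages through a single transition state, heavy-atom motion and then the proton shift. The transition state should sit roughly midway.

For the numbers that come, unless something else is named, barriers are counted from the complex of the two partners and given in electronic energy, in the gas phase, at B3LYP-D3(BJ)/def2-SVP. By bond order is meant the Wiberg bond order in the IAO basis.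

Start with the distance from S7 to O8: 5% of the way along the stretch of the path in which the bonds change, the electronic energy at B3LYP-D3(BJ)/def2-SVP in the gas phase lies 10.4 kcal/mol above the complex of the two partners; S7-O8 measures 2.54 Å (bond order 0.07), H8-O1 measures 1.74 Å (0.10), O8-H8 measures 0.99 Å (0.74), O8-O5 measures 1.46 Å (0.92). Now take O8-O5: 50% of the way along that stretch, the energy lies at 20.4 kcal/mol; S7-O8 measures 2.09 Å (bond order 0.48), H8-O1 measures 1.59 Å (0.17), O8-H8 measures 1.02 Å (0.69), O8-O5 measures 1.84 Å (0.50). The path goes on beyond the point at 50% of that stretch: the energy there is still 63.3 kcal/mol above the minimum at the product end of the path. The step comes out with a -42.9 kcal/mol reaction energy between the minima at the two ends of the path, in electronic energy at B3LYP-D3(BJ)/def2-SVP in the gas phase.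

How high is the barrier? The calculation gives a barrier that comes to 28.1 kcal/mol above the complex of the two partners, in electronic energy at ωB97M-V/def2-TZVP//B3LYP-D3(BJ)/def2-SVP in the gas phase. Beside that stands a barrier that comes to 20.4 kcal/mol above the complex of the two partners, in electronic energy at B3LYP-D3(BJ)/def2-SVP in the gas phase. The blind forecast of 14.0 kcal/mol for the barrier in electronic energy above the complex of the two partners at B3LYP-D3(BJ)/def2-SVP in the gas phase came out 6.4 kcal/mol too low.

Where does the transition state lie? The transition state lies at 52% of the stretch of the path in which the bonds change. S7-O8 is further along than O8-H8 at the transition state, and at the transition state, O8-O5 is further along than O8-H8. The blind forecast that the transition state would be central does not hold: early or late is judged here by the bond orders: on average the four forming and breaking bonds have come 31% of their way at the transition state (early under 40%, late over 60%), which makes it early; the place on the way, in per cent of the stretch, is a second measure.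

Do the bonds change together or one after the other? Along the path O8-O5 changes before H8-O1, and along the path H8-O1 and O8-H8 change together. In numbers, O8-O5 reaches half of its change at 51% of the stretch of the path in which the bonds change, and O8-H8 reaches half of its change at 85% of that stretch. As for the sequence, the blind forecast that O8-O5 would change before O8-H8 along the path holds: along the path O8-O5 changes before O8-H8. The forecast that the path would run in two stages does not hold: the path runs in one stage. Oxidised sulfur needs a larger basis than def2-SVP. B3LYP-D3(BJ)/def2-SVP puts this step's reaction energy too high: on the same geometries ωB97M-V/def2-TZVP gives -52.3 kcal/mol.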